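`C[CH:2]=[N+:6]=[N-:5].C1[CH:8]=[CH:1]1`

C2-C8 and N5-C1 form, C2-N6 drops to a single bond and C8-C1 drops to a single bond: those are the changes to make in `C[CH:2]=[N+:6]=[N-:5].C1[CH:8]=[CH:1]1>>C[C@@H:2]1[N:6]=[N:5][C@H:1]2C[C@@H:8]12`. The step drawn here, read from left to right, is a 1,3-dipolar cycloaddition of a diazo compound to an alkene. On the left stands diazoethane, where C2 carries a methyl group and one hydrogen and is double-bonded to N6; N6 has a formal plus and the end nitrogen N5 a formal minus. Its partner is cyclopropene, a three-membered carbon ring in which C8 and C1 each carry one hydrogen and a methylene closes the ring. On the right stands one bicyclic molecule: a five-membered ring of C2, N6, N5, C1 and C8, sharing C8-C1 with the three-membered ring. N6 and N5 carry no formal charge and form a double-bonded pair between C2 and C1. C2 holds the methyl group and one hydrogen. The product is drawn with a defined configuration at C2, C1 and C8. One set of geometries, optimised at B3LYP-D3(BJ)/def2-SVP, serves both levels; all energies are electronic energies in the gas phase; a reaction energy is the difference between the separate, relaxed molecules of the two sides. From M06-2X/def2-TZVP to ωB97M-V/def2-TZVP this step's reaction energy goes from -63.8 kcal/mol to -68.0 kcal/mol; that is a shift of -4.2 kcal/mol. Within the class, over 719 counted steps, the same change of level shifts the reaction energy by -4.3 kcal/mol in the median, by -4.9 kcal/mol to -3.6 kcal/mol in eight of ten; this step, one of those counted, lies inside that span. For a further step of this class, the class's rule gives its reaction energy at ωB97M-V/def2-TZVP as the one at M06-2X/def2-TZVP less 4.3 kcal/mol, usually to within 0.7 kcal/mol, that span's farthest reach from its median; the margin tells how well the one level can stand in for the other in this class, not how accurate either is. On this step: -63.8 kcal/mol less 4.3 kcal/mol gives -68.1 kcal/mol, against -68.0 kcal/mol at ωB97M-V/def2-TZVP; 0.1 kcal/mol apart, inside the margin.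

How often such an estimate holds was counted on some computed cases of the class; for further cases it may hold less often.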